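`COC(=O)CC(C)(C)[C:2]#[CH:3].C[S:4][OH:8]`

Take the alkyne first, and you can read a good deal from the drawing alone. You see a terminal triple bond between C2 and C3. C3 carries one hydrogen and nothing else. C2 is bonded to a quaternary carbon that holds two methyl groups and a methylene, and that methylene leads on to the ester group. Now look at the partner. S4 carries a methyl group and O8, and O8 carries H8. Here is the whole reaction as drawn: `COC(=O)CC(C)(C)[C:2]#[CH:3].C[S:4][OH:8]>>COC(=O)CC(C)(C)/[CH:2]=[CH:3]/[S@@:4](C)=[O:8]`.

The step drawn here, read from left to right, is a syn addition of a sulfenic acid to an alkyne over five centres, giving the vinyl sulfoxide.

Now count what must change. On the right, the former H8 sits on C2 and S4 sits on C3, so two bonds form: C2-H8 and C3-S4. You also see that O8-H8 breaks. C2-C3 is drawn triple on the left and double on the right. S4 keeps its methyl group and stays bonded to O8, with S4-O8 going from single to double, and you find the ester group and the two methyl groups on the right as they were on the left. That leaves you three bonds to follow.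

Two conventions come next, for everything that you will hear from here on: here the level is B3LYP-D3(BJ)/def2-SVP in the gas phase, energies are told in electronic energy and a barrier is measured from the complex of the two partners, save where something else is named. Also, bond orders are Wiberg bond orders in the IAO basis.

Look at the distance from H8 to C2, at O8-H8, and at the distance from S4 to C3. 1% of the way along the stretch of the path in which the bonds change, the electronic energy at B3LYP-D3(BJ)/def2-SVP in the gas phase lies 9.3 kcal/mol above the complex of the two partners; C2-H8 measures 1.94 Å (bond order 0.06), C3-S4 measures 2.80 Å (0.08), O8-H8 measures 0.99 Å (0.80).

Where does the transition state lie? 45% of the stretch of the path in which the bonds change lies before the transition state. And how high does it stand? The calculation finds an 18.5 kcal/mol barrier above the complex of the two partners, in electronic energy at B3LYP-D3(BJ)/def2-SVP in the gas phase. Right beside it stands a 20.9 kcal/mol barrier above the complex of the two partners, in electronic energy at ωB97M-V/def2-TZVP//B3LYP-D3(BJ)/def2-SVP in the gas phase.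

How far have the three bonds changed at that saddle point? At the transition state the three forming and breaking bonds stand, on average, at 39% of their change in bond order; under 40% counts as early and over 60% as late, so it is early; the per cent of the stretch measures something else, the place on the way.

Now take H8 itself, the atom that O8 gives up and C2 receives. Do O8-H8 and C2-H8 change one after the other, or at once? Along the path O8-H8 and C2-H8 change together. Is one of the two further along at the transition state? O8-H8 and C2-H8 are about equally far along at the transition state. And where does each of them reach its midpoint? C2-H8 is half changed at 48% of the stretch of the path in which the bonds change, and O8-H8 is half changed at 48% of that stretch. What about C3-S4, the bond from sulfur to the terminal carbon? C3-S4 is half changed at 46% of that stretch.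

Now go on toward the product end of the path. Read O8-H8, C2-H8 and C3-S4 once more at this next point. 97% of the way along the stretch of the path in which the bonds change, the electronic energy at B3LYP-D3(BJ)/def2-SVP in the gas phase lies 7.4 kcal/mol below the complex of the two partners; C2-H8 measures 1.10 Å (bond order 0.86), C3-S4 measures 1.88 Å (0.82), O8-H8 measures 1.86 Å (0.07). From the point at 97% of that stretch the energy has 8.3 kcal/mol yet to fall to the minimum at the product end of the path. The calculation gives a reaction energy of -15.7 kcal/mol between the minima at the two ends of the path, in electronic energy at B3LYP-D3(BJ)/def2-SVP in the gas phase. A basis as small as def2-SVP describes oxidised sulfur poorly. This step's reaction energy is better taken from ωB97M-V/def2-TZVP, which on the same geometries gives -24.3 kcal/mol.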